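`N[c:9]1[nH][cH:8][c:2](O)[cH:5]1`

Notes to self on the ring closure across the pyrrole. At the saddle point C9 and C8 form a ring of three atoms with the ring nitrogen, while the reacting atoms C9, C5, C2 and C8 form the larger ring beside it, and the bond that closes both is C9-C8. Full reaction with labels: `N[c:9]1[nH][cH:8][c:2](O)[cH:5]1>>N[C:9]12N[CH:8]1[C:2](O)=[CH:5]2`.

Reading the reactant `N[c:9]1[nH][cH:8][c:2](O)[cH:5]1`: a five-membered ring made of C9, the ring nitrogen with its hydrogen, C8, C2 and C5. The amino group stands on C9 and the hydroxyl group on C2. C9 and C8 are the two carbons on either side of the ring nitrogen, and in the reactant they are not bonded to each other.

Reading the product `N[C:9]12N[CH:8]1[C:2](O)=[CH:5]2`: C9-C8 forms. That splits the old ring into two fused rings which share this new bond. One holds C9, C8 and the nitrogen; the other holds C9, C8, C2 and C5. Between C2 and C5 the product is drawn with a double bond, and the hydroxyl group is still on C2. Only one bond is made as drawn, and none is broken.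

The geometries of the saddle point and of the minima on both sides come from B3LYP-D3(BJ)/def2-SVP; the other levels are single points on them.

Questions for later use. How high is the barrier for pulling C9 and C8 together? How much does that number move when the dispersion term is left out, and how much when functional and basis set are changed? Where does the product end of the path lie?

Convention for what comes next: energies are given in electronic energy at B3LYP-D3(BJ)/def2-SVP in the gas phase, unless something else is named, and a barrier is counted from the minimum at the reactant end of the path.

For the climb at the geometry's own level, the calculation gives an 84.4 kcal/mol barrier in electronic energy above the minimum at the reactant end of the path at B3LYP-D3(BJ)/def2-SVP in the gas phase. For the product end it gives a reaction energy of 74.6 kcal/mol in electronic energy between the minima at the two ends of the path at B3LYP-D3(BJ)/def2-SVP in the gas phase.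

Now the same functional with the dispersion term removed. The calculation gives an 84.2 kcal/mol barrier in electronic energy above the minimum at the reactant end of the path at B3LYP/def2-SVP//B3LYP-D3(BJ)/def2-SVP in the gas phase. As for the correction itself, at B3LYP-D3(BJ)/def2-SVP, in electronic energy, the D3(BJ) dispersion term moves the barrier, counted from the minimum at the reactant end of the path, by 0.2 kcal/mol, which counts as about the same. The product end comes out with a reaction energy of 74.2 kcal/mol in electronic energy between the minima at the two ends of the path at B3LYP/def2-SVP//B3LYP-D3(BJ)/def2-SVP in the gas phase.

Then the other functional with the other basis set. Here the calculation gives an 81.8 kcal/mol barrier in electronic energy above the minimum at the reactant end of the path at M06-2X/def2-TZVP//B3LYP-D3(BJ)/def2-SVP in the gas phase, and for the two ends of the path a reaction energy of 69.1 kcal/mol in electronic energy between the minima at the two ends of the path at M06-2X/def2-TZVP//B3LYP-D3(BJ)/def2-SVP in the gas phase. As for the shift of the barrier, going from B3LYP-D3(BJ)/def2-SVP to M06-2X/def2-TZVP//B3LYP-D3(BJ)/def2-SVP, in electronic energy in the gas phase, lowers the barrier, counted from the minimum at the reactant end of the path, by 2.6 kcal/mol.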